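`C[C:7](=[CH2:6])[O:5][CH2:1][C:3]#[C:8]c1ccoc1`

What is the barrier of the step below, and how does its value depend on where the count starts, on the level of theory and on the medium?

As drawn, C7 carries a methyl group, a double bond to the methylene end C6, and the oxygen O5. O5 is joined to the methylene carbon C1, and C1 stands on the alkyne carbon C3. The other alkyne carbon, C8, bears the furan ring. The reaction is `C[C:7](=[CH2:6])[O:5][CH2:1][C:3]#[C:8]c1ccoc1>>C[C:7]([CH2:6][C:8](c1ccoc1)=[C:3]=[CH2:1])=[O:5]`. The step drawn here, read from left to right, is a propargyl Claisen-type [3,3]-sigmatropic rearrangement to an allene. In the same step, C6-C8 forms and O5-C1 breaks. C7-O5 rises to a double bond, C1-C3 rises to a double bond, C3-C8 drops from a triple to a double bond, and C6-C7 drops to a single bond. The product has a ketone carbonyl at C7 and an allene running through C1, C3 and C8, with the furan ring on C8. At the transition state, the reacting atoms form a ring of six atoms.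

Three questions are open. Does the count start from the reactant at its lowest located minimum, or from the minimum at the reactant end of the path? How far apart do the levels of theory lie on one set of geometries? Does a continuum medium move the value?

The convention for what comes is the setting, unless another is named: electronic energy, ωB97M-V/def2-TZVP//B3LYP-D3(BJ)/def2-SVP, the gas phase, with a barrier measured from the reactant at its lowest located minimum. The calculation gives the step a barrier that comes to 32.7 kcal/mol above the reactant at its lowest located minimum, in electronic energy at ωB97M-V/def2-TZVP//B3LYP-D3(BJ)/def2-SVP in the gas phase. The minimum at the reactant end of the path is a starting point of its own, and the same saddle point has a barrier that comes to 29.5 kcal/mol above the minimum at the reactant end of the path, in electronic energy at ωB97M-V/def2-TZVP//B3LYP-D3(BJ)/def2-SVP in the gas phase.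

Now the level of theory. Keeping the structures of the saddle point and of the minima on both sides as B3LYP-D3(BJ)/def2-SVP gave them, the barrier in electronic energy above the reactant at its lowest located minimum in the gas phase is 28.2 kcal/mol at B3LYP-D3(BJ)/def2-SVP, 29.5 kcal/mol at PBE0-D3(BJ)/def2-SVP, 32.2 kcal/mol at ωB97X-D/6-311+G(d,p), 33.4 kcal/mol at ωB97X-D/def2-TZVP and 32.7 kcal/mol at ωB97M-V/def2-TZVP. Each level can also be set against the one that produced the geometries. Going from B3LYP-D3(BJ)/def2-SVP to PBE0-D3(BJ)/def2-SVP//B3LYP-D3(BJ)/def2-SVP, in electronic energy in the gas phase, raises the barrier, counted from the reactant at its lowest located minimum, by 1.3 kcal/mol. Next, going from B3LYP-D3(BJ)/def2-SVP to ωB97X-D/6-311+G(d,p)//B3LYP-D3(BJ)/def2-SVP, in electronic energy in the gas phase, raises the barrier, counted from the reactant at its lowest located minimum, by 4.0 kcal/mol. Then, going from B3LYP-D3(BJ)/def2-SVP to ωB97X-D/def2-TZVP//B3LYP-D3(BJ)/def2-SVP, in electronic energy in the gas phase, raises the barrier, counted from the reactant at its lowest located minimum, by 5.2 kcal/mol.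

The medium comes last. At B3LYP-D3(BJ)/def2-SVP, in electronic energy, a conductor-like polarizable continuum model of acetonitrile in place of the gas phase moves the barrier, counted from the reactant at its lowest located minimum, by 0.2 kcal/mol: the two values count as about the same. At B3LYP-D3(BJ)/def2-SVP, in electronic energy, the SMD (solvation model based on density) continuum model of acetonitrile in place of the gas phase moves the barrier, counted from the reactant at its lowest located minimum, by 0.1 kcal/mol: the two values count as about the same. A second pair comes next. At B3LYP-D3(BJ)/def2-SVP, in electronic energy, a conductor-like polarizable continuum model of toluene in place of the gas phase moves the barrier, counted from the reactant at its lowest located minimum, by 0.1 kcal/mol: the two values count as about the same. At B3LYP-D3(BJ)/def2-SVP, in electronic energy, the SMD (solvation model based on density) continuum model of toluene in place of the gas phase moves the barrier, counted from the reactant at its lowest located minimum, by 0.0 kcal/mol: the two values count as about the same.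

Where does the step lead? The step shows a reaction energy that comes to -25.2 kcal/mol between the minima at the two ends of the path, in electronic energy at B3LYP-D3(BJ)/def2-SVP in the gas phase. The path carries a reaction energy that comes to -25.1 kcal/mol between the minima at the two ends of the path, in electronic energy at ωB97M-V/def2-TZVP//B3LYP-D3(BJ)/def2-SVP in the gas phase.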